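I start with what is drawn. `Cl[C:7]#[N+:6][O-:4]` has a chlorine on C7, and N6 links C7 to O4. `COC(=O)[C:8](SC)=[CH2:5]` has an ester group and a methylthio group on C8, and C5 is a bare methylene end. I write the whole step out: `Cl[C:7]#[N+:6][O-:4].COC(=O)[C:8](SC)=[CH2:5]>>COC(=O)[C@@:8]1(SC)[O:4][N:6]=[C:7](Cl)[CH2:5]1`. As drawn, from left to right, this step is a 1,3-dipolar cycloaddition of a nitrile oxide to an alkene. Two bonds must form, C7-C5 and O4-C8. C5-C8 drops to a single bond, and N6-C7 drops from a triple to a double bond. The product has a five-membered ring.

Now, how high is the barrier? From the structures the forecaster expected the ester group to lower the alkene orbitals and, mistakenly, to make C8 a good acceptor for O4; the ester in fact makes the far carbon, C5, the electrophilic end. The forecaster reasoned that the methylthio group would support charge at C8. It thought the chlorine would make the dipole more electrophilic. The two groups on C8 should add some cost. The forecaster concluded that the barrier would be a normal one.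

And the energy of the whole step? The forecaster reasoned that one alkene pi bond and one dipole pi bond would become two strong sigma bonds. The new ring should add almost no penalty, so the step should run downhill.

I need numbers now. Here energies are given in electronic energy at ωB97M-V/def2-TZVP//B3LYP-D3(BJ)/def2-SVP in the gas phase, unless something else is named, and a barrier is counted from the separated molecules. The saddle point stands at a 4.6 kcal/mol barrier in electronic energy above the separated molecules at ωB97M-V/def2-TZVP//B3LYP-D3(BJ)/def2-SVP in the gas phase. The blind forecast of 12.5 kcal/mol for the barrier in electronic energy above the separated molecules at ωB97M-V/def2-TZVP//B3LYP-D3(BJ)/def2-SVP in the gas phase came out 7.9 kcal/mol too high.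

I go through the kinds of energy one at a time. Zero-point energy comes in here, and I arrive at a 5.4 kcal/mol barrier in electronic energy with zero-point energy above the separated molecules at ωB97M-V/def2-TZVP//B3LYP-D3(BJ)/def2-SVP in the gas phase. Going from electronic energy to electronic energy with zero-point energy at B3LYP-D3(BJ)/def2-SVP in the gas phase moves the barrier, counted from the separated molecules, by 0.8 kcal/mol, which counts as about the same.

The enthalpy of activation is the heat content of the saddle point minus that of the separated molecules. I note a 4.6 kcal/mol barrier in enthalpy above the separated molecules at ωB97M-V/def2-TZVP//B3LYP-D3(BJ)/def2-SVP in the gas phase.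

Free energy is the real step. I take the harmonic version, and the calculation places it at a 19.0 kcal/mol barrier in free energy (harmonic, 1 atm) above the separated molecules at ωB97M-V/def2-TZVP//B3LYP-D3(BJ)/def2-SVP in the gas phase. Going from electronic energy to free energy (harmonic, 1 atm) at B3LYP-D3(BJ)/def2-SVP in the gas phase raises the barrier, counted from the separated molecules, by 14.4 kcal/mol. I treat the low modes next, and that yields an 18.2 kcal/mol barrier in free energy (low modes after Grimme, 1 atm) above the separated molecules at ωB97M-V/def2-TZVP//B3LYP-D3(BJ)/def2-SVP in the gas phase. The standard state remains. With those low modes I settle on a 16.3 kcal/mol barrier in free energy (low modes after Grimme, 1 M) above the separated molecules at ωB97M-V/def2-TZVP//B3LYP-D3(BJ)/def2-SVP in the gas phase. The harmonic counterpart is a 17.1 kcal/mol barrier in free energy (harmonic, 1 M) above the separated molecules at ωB97M-V/def2-TZVP//B3LYP-D3(BJ)/def2-SVP in the gas phase.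

Now for where the step leads. The path delivers a -53.2 kcal/mol reaction energy in electronic energy between the minima at the two ends of the path at ωB97M-V/def2-TZVP//B3LYP-D3(BJ)/def2-SVP in the gas phase. The geometry method reports a -42.8 kcal/mol reaction energy in electronic energy between the minima at the two ends of the path at B3LYP-D3(BJ)/def2-SVP in the gas phase. The separate molecules show a -60.3 kcal/mol reaction energy in electronic energy between the separate, relaxed molecules of the two sides at ωB97M-V/def2-TZVP//B3LYP-D3(BJ)/def2-SVP in the gas phase. The blind forecast of -42.0 kcal/mol for the reaction energy in electronic energy between the separate, relaxed molecules of the two sides at ωB97M-V/def2-TZVP//B3LYP-D3(BJ)/def2-SVP in the gas phase came out 18.3 kcal/mol too high.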